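`C[SiH:7](C)[O:2]/[CH:3]=[CH:5]\[CH:4]=[N:9]\C1CC1>>C[SiH:7](C)[N:9](C1CC1)/[CH:4]=[CH:5]\[CH:3]=[O:2]`

`C[SiH:7](C)[O:2]/[CH:3]=[CH:5]\[CH:4]=[N:9]\c1ccccc1F>>C[SiH:7](C)[N:9](c1ccccc1F)/[CH:4]=[CH:5]\[CH:3]=[O:2]`

Each of the two reactions drawn here, read from left to right, is a 1,5-shift of a silyl group from oxygen to nitrogen.

The cyclopropyl member and the 2-fluorophenyl member share the same working part: a dimethylsilyl group on one end of an open chain of five atoms, O2, C3, C5, C4 and N9. Si7 carries two methyl groups and one hydrogen, and its fourth bond goes to O2. O2 sits on C3, which has a double bond to C5, and this end of the molecule is a silyl enol ether. C5 is joined to C4, and C4 has a double bond to N9, which makes the other end an imine.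

In both reactions N9-Si7 forms and O2-Si7 breaks. Along the chain, C3-O2 rises to a double bond and C4-C5 rises to a double bond, while C5-C3 drops to a single bond and N9-C4 drops to a single bond.

The one group that changes stands directly on N9, an atom that gains a bond. The cyclopropyl member has a ring of three carbons there, attached through one ring carbon. The 2-fluorophenyl member has a benzene ring there, attached through one ring carbon, with a fluorine on the neighbouring ring carbon.

Each product is an aldehyde at C3, with a double bond between C4 and C5. Its N9 carries Si7, C4 and the group that was varied.

The geometries come from B3LYP-D3(BJ)/def2-SVP for both levels; either member's barrier starts from the reactant at its lowest located minimum; gaps of 1.0 kcal/mol or less are left uncalled; the kind of energy and the medium stay the same throughout: electronic energy, in the gas phase.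

For the cyclopropyl member the barrier at M06-2X/def2-TZVP is 9.7 kcal/mol, for the 2-fluorophenyl member it is 8.5 kcal/mol; the 2-fluorophenyl member's is the lower by 1.2 kcal/mol.

At ωB97M-V/def2-TZVP, the cyclopropyl member has a barrier of 8.0 kcal/mol and the 2-fluorophenyl member one of 6.5 kcal/mol: the 2-fluorophenyl member has the lower one, by 1.5 kcal/mol.

Between M06-2X/def2-TZVP and ωB97M-V/def2-TZVP the two barriers move by -1.7 kcal/mol (the cyclopropyl member) and -2.0 kcal/mol (the 2-fluorophenyl member); the 2-fluorophenyl member's barrier less the cyclopropyl member's makes a gap of -1.2 kcal/mol before the change and of -1.5 kcal/mol after, a move of 0.3 kcal/mol.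

Across 72 counted pairs of 62 reactions in this class, a barrier's move has a median size of 1.3 kcal/mol, a gap's move one of 0.4 kcal/mol, and eight of ten gaps move by no more than 0.7 kcal/mol; counted over the 51 pairs whose gap is called at M06-2X/def2-TZVP: the same order at ωB97M-V/def2-TZVP in 50, the other order in none, too close to call in 1; the count holds this pair too.

As for a further pair of this class, the gap at M06-2X/def2-TZVP carries over to ωB97M-V/def2-TZVP as it is, within 0.7 kcal/mol in eight cases of ten; against a gap's 0.4 kcal/mol, a barrier's own median move is 1.3 kcal/mol: twice as much or more; these numbers leave aside how near either level comes to the truth.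

Worked on this pair: a move of 0.3 kcal/mol, within the 0.7 kcal/mol that eight of ten keep; the pair's order holds: the 2-fluorophenyl member has the lower barrier at M06-2X/def2-TZVP and at ωB97M-V/def2-TZVP.

How often such an estimate holds was counted on some computed cases of the class; for further cases it may hold less often.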